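The reactant in `C[Se@@:2]([CH2:1][C:8](c1ccncc1)=[CH2:3])=[O:4]>>C[Se:2][O:4][CH2:3][C:8](c1ccncc1)=[CH2:1]` has a selenium atom, Se2, bearing a methyl group, the oxygen O4 through a double bond, and the methylene carbon C1. As drawn, from left to right, this step is a [2,3]-sigmatropic rearrangement of an allylic sulfoxide or selenoxide (the Mislow-Evans type).

What lies beyond C1? C1 is bonded to C8, a carbon that carries no hydrogen. C8 bears the terminal methylene carbon C3 through a double bond and also a pyridine ring. That ring has six atoms, one of them nitrogen, and it joins C8 through the ring carbon across from that nitrogen. The ring stands on the middle atom of the three-carbon unit C1, C8, C3, and none of its own bonds is among those that change.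

Which atoms become bonded? O4 sits on Se2, and C3 sits at the other end of the three-carbon unit from Se2. These two ends connect: C3-O4 forms, and it is the one bond that forms in this step.

Which bond is lost? C1-Se2 breaks, and it is the one bond that breaks.

What becomes of the remaining bonds? Se2-O4 drops to a single bond. C3-C8 drops to a single bond, and C8-C1 rises to a double bond.

What shape do the reacting atoms take on the way? At the saddle point of the calculation, Se2, C1, C8, C3 and O4 form a ring of five atoms.

What does each atom bear in the product? O4 now links Se2 to C3, Se2 bears only its methyl group and O4, and C1 is the terminal methylene carbon.

Both barriers are electronic energies in the gas phase, counted from the reactant at its lowest located minimum, on geometries from B3LYP-D3(BJ)/def2-SVP.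

This step's barrier is 10.0 kcal/mol at B3LYP-D3(BJ)/def2-SVP and 16.7 kcal/mol at ωB97M-V/def2-TZVP: it moves by +6.7 kcal/mol.

In its class, 99 steps computed alike, the same change comes to +12.1 kcal/mol in the median and to between +7.3 kcal/mol and +13.6 kcal/mol in eight of ten: this step lies under the lower end of that span.

The barrier at B3LYP-D3(BJ)/def2-SVP with the class's median added came within 4.8 kcal/mol of the barrier at ωB97M-V/def2-TZVP in eight of ten or more of these steps: allow for as much on a next step of the class.

For this step the sum did not come within the allowance: 22.1 kcal/mol, 5.4 kcal/mol from its barrier at ωB97M-V/def2-TZVP; without the median added the miss is 6.7 kcal/mol; this step is itself among the 99 steps counted.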